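The bonds to make and break go by the atom labels of `CO[c:2]1[cH:9][cH:4]o[cH:5]1.CC[CH:6]=[O:3]>>CC[C@H:6]1[C@@H:5]2O[C@@H:4]([CH:9]=[C:2]2OC)[O:3]1`. The step drawn here, read from left to right, is a hetero-Diels-Alder reaction of a diene with a heterodienophile. Two bonds are new on the product side, C5-C6 and C4-O3, and no pair of atoms drawn bonded on the left is parted on the right. The left side holds two molecules. The first, `CO[c:2]1[cH:9][cH:4]o[cH:5]1`, is a furan, a five-membered ring of four carbons and one oxygen: the ring oxygen is bonded to C4 and C5, and C9 and C2 complete the ring between them. C2 carries a methoxy group, and C4, C5 and C9 each carry one hydrogen. The second, `CC[CH:6]=[O:3]`, is propanal: C6 is the aldehyde carbon, with one hydrogen and an ethyl group, and O3 is its oxygen. C6-O3 drops to a single bond. In the furan, C5-C2 and C9-C4 drop to single bonds, and C2-C9 rises to a double bond. The product `CC[C@@H:6]1[O:3][C@@H:4]2[CH:9]=[C:2](OC)[C@H:5]1O2` is a bridged bicycle. C4 and C5 are its bridgeheads, and three bridges join them: the furan's oxygen, the C2-C9 unit with the methoxy group, and the C6-O3 unit with the ethyl group. C5, C6, O3, C4, C9 and C2 make up a new ring of six atoms. By reaction energy is meant the difference between the separate, relaxed molecules of the two sides; one set of geometries, optimised at B3LYP-D3(BJ)/def2-SVP, serves both levels; electronic energies in the gas phase are used throughout. For this step the calculation gives a reaction energy of 8.1 kcal/mol at B3LYP/def2-SVP and of 0.8 kcal/mol at B3LYP-D3(BJ)/def2-SVP; the shift is -7.3 kcal/mol. Within the class, over 648 counted steps, shifts run from -8.3 kcal/mol to -5.1 kcal/mol in eight cases of ten, with a median of -6.7 kcal/mol; among those counted, this step lies inside that span. With a further step of this class in hand, take 6.7 kcal/mol off the value at B3LYP/def2-SVP, and the result estimates that step's reaction energy at B3LYP-D3(BJ)/def2-SVP, allowing 1.6 kcal/mol, that span's farthest reach from its median; that margin is on the change of level alone. This step by the rule: 8.1 kcal/mol less 6.7 kcal/mol comes to 1.4 kcal/mol, where B3LYP-D3(BJ)/def2-SVP gives 0.8 kcal/mol, a gap of 0.6 kcal/mol, inside the margin. On the same geometries the more reliable ωB97M-V/def2-TZVP gives this step a reaction energy of -3.7 kcal/mol. In electronic energy the step is therefore downhill, not uphill.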